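The bonds that have to change in `C[C:9]1=[CH:8][C:5](=O)[C@:2]1(C)c1ccco1>>C/[C:9]([CH:8]=[C:5]=O)=[C:2](\C)c1ccco1` are C5-C2, C5-C8, C9-C2 and C8-C9. C5-C2 breaks. C5-C8 rises to a double bond, C9-C2 rises to a double bond, and C8-C9 drops to a single bond. No new bond forms between atoms that were apart: the four carbons stay joined as a chain, C2 to C9 to C8 to C5. The oxygen stays on C5, a methyl group and the furan ring stay on C2, and the other methyl group stays on C9. The four-membered ring of the reactant is absent from the product, where C5 carries two double bonds, one to oxygen and one to C8. C2, a stereocentre in the reactant as drawn, becomes an alkene carbon in the product.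

The step drawn here, read from left to right, is an electrocyclic ring opening of a cyclobutenone to a vinylketene.

The path between the two structures runs through a saddle point with a minimum on either side. All three structures were optimised at B3LYP-D3(BJ)/def2-SVP in gas phase, and every other level enters as a single-point energy on those structures. Two questions are open. How high does the saddle point lie above the minimum at the reactant end? And how far does that number differ from one level to the next, and what sign does the reaction energy take at each level? Unless something else is named, an energy here is an electronic energy at B3LYP-D3(BJ)/def2-SVP in the gas phase, and a barrier is counted from the minimum at the reactant end of the path.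

The differences come first. Two of the other levels share their density functional with the level of the geometry and differ from it in basis set. Set against B3LYP-D3(BJ)/def2-SVP, B3LYP-D3(BJ)/6-31G(d)//B3LYP-D3(BJ)/def2-SVP moves the barrier, counted from the minimum at the reactant end of the path, by 0.4 kcal/mol, which counts as about the same, both in electronic energy in the gas phase. Set against B3LYP-D3(BJ)/def2-SVP, B3LYP-D3(BJ)/def2-TZVP//B3LYP-D3(BJ)/def2-SVP lowers the barrier, counted from the minimum at the reactant end of the path, by 1.5 kcal/mol, both in electronic energy in the gas phase. The remaining two levels use other density functionals, each paired with a basis set already met. Set against B3LYP-D3(BJ)/def2-SVP, M06-2X/6-31G(d)//B3LYP-D3(BJ)/def2-SVP raises the barrier, counted from the minimum at the reactant end of the path, by 4.7 kcal/mol, both in electronic energy in the gas phase. Set against B3LYP-D3(BJ)/def2-SVP, PBE0-D3(BJ)/def2-TZVP//B3LYP-D3(BJ)/def2-SVP raises the barrier, counted from the minimum at the reactant end of the path, by 1.6 kcal/mol, both in electronic energy in the gas phase.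

Next come the barriers themselves, in the same order of levels, with the level of the geometry at the head. Keeping the structures of the saddle point and of the minima on both sides as B3LYP-D3(BJ)/def2-SVP gave them, the barrier in electronic energy above the minimum at the reactant end of the path in the gas phase is 25.9 kcal/mol at B3LYP-D3(BJ)/def2-SVP, 26.3 kcal/mol at B3LYP-D3(BJ)/6-31G(d), 24.4 kcal/mol at B3LYP-D3(BJ)/def2-TZVP, 30.5 kcal/mol at M06-2X/6-31G(d) and 27.4 kcal/mol at PBE0-D3(BJ)/def2-TZVP.

What remains is the energy between the minima at the two ends, taken level by level in the same order, again opening with the level of the geometry. The calculation arrives at a reaction energy of -1.9 kcal/mol in electronic energy between the minima at the two ends of the path at B3LYP-D3(BJ)/def2-SVP in the gas phase. Next in the order comes a reaction energy of -0.5 kcal/mol in electronic energy between the minima at the two ends of the path at B3LYP-D3(BJ)/6-31G(d)//B3LYP-D3(BJ)/def2-SVP in the gas phase. The third entry is a reaction energy of -2.6 kcal/mol in electronic energy between the minima at the two ends of the path at B3LYP-D3(BJ)/def2-TZVP//B3LYP-D3(BJ)/def2-SVP in the gas phase. Then comes a reaction energy of 2.0 kcal/mol in electronic energy between the minima at the two ends of the path at M06-2X/6-31G(d)//B3LYP-D3(BJ)/def2-SVP in the gas phase. The order ends with a reaction energy of 2.3 kcal/mol in electronic energy between the minima at the two ends of the path at PBE0-D3(BJ)/def2-TZVP//B3LYP-D3(BJ)/def2-SVP in the gas phase.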